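What happens at the reacting atoms of the step `CC(C)[C:8](C)=[O+:5][BH-:6](C)C>>CC(C)[C@@H:8](C)[O:5][B:6](C)C`, and where does its barrier stand in its class? In the reactant `C[BH-:6](C)[O+:5]=[C:8](C)C(C)C`, C8 carries a methyl group and an isopropyl group and is double-bonded to O5; O5 bears the formal positive charge and is bonded to B6, which bears the formal negative charge and carries two methyl groups and H6. As drawn, from left to right, this step is a hydride shift from boron to carbon in the Lewis adduct of a borane and a carbonyl compound. The B6-H6 bond breaks and the H6-C8 bond forms: H6 passes from B6 to C8. C8-O5 drops to a single bond. In the product `C[B:6](C)[O:5][C@H:8](C)C(C)C`, neither O5 nor B6 bears a formal charge, and C8 is a stereocentre with four different substituents: the former H6, O5, a methyl group and an isopropyl group. Barriers are heights above the reactant at its lowest located minimum; a solvent model enters by single points alone, on the geometries optimised in the gas phase; barriers are told in electronic energy, at B3LYP-D3(BJ)/def2-SVP. This step's barrier is 13.5 kcal/mol in the gas phase and 14.7 kcal/mol in a conductor-like polarizable continuum model of toluene: the change of medium shifts the barrier by +1.2 kcal/mol. Across the 257 steps counted in this class, the barrier shifts by a median of +1.5 kcal/mol, in eight of ten steps by +1.1 kcal/mol to +1.9 kcal/mol; this step, itself counted, lies within that span. When a further step of the class is taken up, add 1.5 kcal/mol to the value in the gas phase, and the result estimates that step's barrier in the conductor-like model of toluene; that estimate has a margin of 0.4 kcal/mol, the farthest that the span runs from its median; what the margin covers is the shift's spread among the counted steps, not a model's error. With this step's own numbers the rule reads 13.5 kcal/mol plus 1.5 kcal/mol, or 15.0 kcal/mol; the calculation in the conductor-like model of toluene gives 14.7 kcal/mol, and that leaves 0.3 kcal/mol, inside the margin; without the 1.5 kcal/mol of the rule the gap is 1.2 kcal/mol.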